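The frontier orbitals of the two molecules in `[CH:1]#[N+:7][CH2-:6].CC(C)(F)[CH:4]=[O:5]>>CC(C)(F)[C@H:4]1[CH:1]=[N:7][CH2:6][O:5]1` are the place to begin, and partner A is `[CH:1]#[N+:7][CH2-:6]`, which bears C1, C6 and N7, and partner B is `CC(C)(F)[CH:4]=[O:5]`, which bears C4 and O5. The step drawn here, read from left to right, is a 1,3-dipolar cycloaddition of a nitrile ylide to a carbonyl group. Partner A has the HOMO of partner A at -5.8 eV at B3LYP-D3(BJ)/def2-SVP and the LUMO of partner A at -0.5 eV at B3LYP-D3(BJ)/def2-SVP. Partner B has the HOMO of partner B at -7.3 eV at B3LYP-D3(BJ)/def2-SVP and the LUMO of partner B at -1.2 eV at B3LYP-D3(BJ)/def2-SVP. Which filled orbital faces which empty one across the narrower gap? The gap from the HOMO of partner B to the LUMO of partner A at B3LYP-D3(BJ)/def2-SVP, 6.8 eV, is larger than the gap from the HOMO of partner A to the LUMO of partner B at B3LYP-D3(BJ)/def2-SVP, 4.6 eV.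

The drawn structures fix what has to happen. C1, joined to N7 by a triple bond, must bond to the carbonyl carbon C4, and the methylene end C6 must bond to the carbonyl oxygen O5. Two bonds form, C1-C4 and C6-O5. C4-O5 drops to a single bond, and C1-N7 drops to a double bond. C4 bears a hydrogen and a carbon that carries a fluorine and two methyl groups. The product is a five-membered ring. Do the two new bonds advance evenly? Does charge in fact pass between the partners, and in which direction? What does each partner pay to reach its shape at the saddle point?

On the geometry, the saddle point, with a single imaginary frequency of 230i cm-1, has lengths of 2.09 Å for C1-C4 and 2.58 Å for C6-O5 at the transition state. The product has C1-C4 at 1.51 Å at the product end of the path and C6-O5 at 1.43 Å. For the progress of each bond, the bond orders are of Wiberg's kind, in the IAO basis and the charges are IAO charges, at B3LYP-D3(BJ)/def2-SVP. C1-C4 has made 33% of its change in bond order at the transition state, and C6-O5 has made 13% of its change in bond order. Along the path C1-C4 changes before C6-O5, and along the path the bonds change in one stage. Where does that place the saddle point on the path? This is an early transition state.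

Which partner gives electrons? Partner A has given up 0.28 e of charge at the transition state, and partner B has taken up 0.28 e of charge at the transition state.

Energies enter from here on, and unless something else is named, barriers are counted from the separated molecules and given in electronic energy, in the gas phase, at ωB97M-V/def2-TZVP//B3LYP-D3(BJ)/def2-SVP. For the cost of bending each partner, The electronic distortion energy of partner A at B3LYP-D3(BJ)/def2-SVP in the gas phase, 7.4 kcal/mol, and that of partner B, 7.1 kcal/mol, are about the same. Between the bent partners the calculation finds an electronic interaction energy of -18.7 kcal/mol between the two distorted partners at the transition state at B3LYP-D3(BJ)/def2-SVP in the gas phase.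

How high is the step itself? The computed path has a barrier that comes to -2.0 kcal/mol in electronic energy above the separated molecules at ωB97M-V/def2-TZVP//B3LYP-D3(BJ)/def2-SVP in the gas phase. Seen from the bound pair, the step has a barrier that comes to 2.9 kcal/mol in electronic energy above the complex of the two partners at ωB97M-V/def2-TZVP//B3LYP-D3(BJ)/def2-SVP in the gas phase. Counted from the separated molecules this barrier is negative: the two first bind to a complex 4.9 kcal/mol below them, and the saddle point still lies below where they started. Where does the step end? The closed ring comes out with a -63.8 kcal/mol reaction energy in electronic energy between the separate, relaxed molecules of the two sides at ωB97M-V/def2-TZVP//B3LYP-D3(BJ)/def2-SVP in the gas phase.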